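Which groups sit on or next to the reacting atoms? Read them off the drawing: `CO[C:4]1=[C:8](C2CCC2)[CH2:3][C:6](=O)[O:5][CH2:7]1>>CO[C:4]([C:8](C1CCC1)=[CH2:3])=[CH2:7].O=[C:6]=[O:5]`. The step drawn here, read from left to right, is a retro-hetero-Diels-Alder loss of carbon dioxide from a 3,6-dihydro-2-pyranone to a diene. You find a methoxy group on C4 and a cyclobutyl group on C8, the two carbons of the ring double bond. What is the reactant? A six-membered ring of five carbons and one oxygen, O5. C3 is a methylene carbon between C8 and the carbonyl carbon C6, and C7 is a methylene carbon between O5 and C4. C6 carries two oxygens: O5, the ring oxygen of the ester group, and a carbonyl oxygen. Which bonds break? Two of them: C3-C6 and C7-O5. C6 leaves with both its oxygens as carbon dioxide, and O5-C6 rises to a double bond. What becomes of the four carbons left behind? C3-C8 rises to a double bond, C4-C7 rises to a double bond, and C8-C4 drops to a single bond. These four carbons make up the diene, with C3 and C7 as its two ends. A barrier is counted from the reactant at its lowest located minimum; the geometries are those optimised in the gas phase, and a solvent model enters by single-point energies on them; the level is B3LYP-D3(BJ)/def2-SVP throughout, and the kind of energy is electronic. The barrier of this step is 33.1 kcal/mol in a conductor-like polarizable continuum model of acetonitrile, 33.8 kcal/mol in the SMD (solvation model based on density) continuum model of acetonitrile, a shift of +0.7 kcal/mol with the change of model. Among the steps counted for the class, 493 in all, the median shift of the barrier is +0.7 kcal/mol; eight of ten lie between +0.3 kcal/mol and +1.1 kcal/mol; this step, itself counted, lies within that span. When a further step of the class is taken up, to get the barrier in the SMD model of acetonitrile, add 0.7 kcal/mol to the one in the conductor-like model of acetonitrile; the margin that goes with the estimate is 0.4 kcal/mol (so far does the span reach from its median); the margin tells how well the one model's barrier can stand in for the other's, nothing on either model's accuracy; more than half of the median shift is margin here (0.4 kcal/mol of 0.7 kcal/mol): the direction carries to a further step, the size much less so. For the step at hand, 33.1 kcal/mol plus 0.7 kcal/mol gives 33.8 kcal/mol, the very value computed in the SMD model of acetonitrile, to the tenth; the barrier in the conductor-like model of acetonitrile, left as it is, lies 0.7 kcal/mol from the value computed in the SMD model of acetonitrile.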